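`O=C1CC[N+:6](=[CH2:7])[N-:2]1.CO[CH:9]=[CH2:4]>>CO[C@H:9]1[N:2]2C(=O)CC[N:6]2[CH2:7][CH2:4]1`

`O=C1CC[N+:6](=[CH2:7])[N-:2]1.C[CH:9]=[CH2:4]>>C[C@@H:9]1[N:2]2C(=O)CC[N:6]2[CH2:7][CH2:4]1`

Read from left to right, both reactions drawn here are of one class: each is a 1,3-dipolar cycloaddition of an azomethine imine to an alkene.

One group is all that changes between the two drawings: the methoxy member has a methoxy group on C9 of the alkene, and the methyl member has a methyl group on that same carbon. The alkene partner is methyl vinyl ether in the methoxy member and propene in the methyl member. In both, C4 is the bare methylene end of the double bond, and C9 is the other end, with one hydrogen and the group. The other partner is the same molecule in both reactions: a five-membered ring of two bonded nitrogens, a carbonyl carbon and two methylene carbons. N2 carries the negative charge and is bonded to the carbonyl carbon; N6 carries the positive charge and is double-bonded to C7, a methylene outside the ring. Two bonds form in each reaction, C7-C4 and N2-C9. C7-N6 drops to a single bond, C4-C9 drops to a single bond, and both formal charges are gone. The changed group sits directly on C9, an atom that gains a bond. Each product is a neutral bicycle: a new five-membered ring of N2, C9, C4, C7 and N6 shares both nitrogens with the old ring.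

The numbers compared are barriers at B3LYP-D3(BJ)/def2-SVP in the gas phase; no structure is optimised anew for the other kind of energy: geometries and harmonic frequencies are those of B3LYP-D3(BJ)/def2-SVP; no lower barrier is named where the two lie within 1.0 kcal/mol; for either member a barrier is the height above the separated molecules; a zero-point-corrected energy holds the electronic energy and the zero-point energy of the harmonic vibrations. Each member's transition state is the endo one; the exo paths are not compared here.

In electronic energy the calculation gives 3.7 kcal/mol for the methoxy member and 4.7 kcal/mol for the methyl member: the two lie 1.0 kcal/mol apart, too close to call.

The barriers in the zero-point-corrected energy are 5.1 kcal/mol for the methoxy member and 6.7 kcal/mol for the methyl member: the two lie 1.6 kcal/mol apart, and the methoxy member has the lower barrier.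

Between electronic energy and the zero-point-corrected energy the two barriers move by +1.4 kcal/mol (the methoxy member) and +2.0 kcal/mol (the methyl member); taken as the methyl member's barrier less the methoxy member's, the gap is +1.0 kcal/mol in electronic energy and +1.6 kcal/mol in the zero-point-corrected energy, a move of 0.6 kcal/mol.

For the 105 pairs counted in this class, which 134 reactions make up, by size, the median move is 1.6 kcal/mol for a barrier and 0.2 kcal/mol for a gap, and eight gaps of ten move by 0.5 kcal/mol or less; of the 79 pairs with a called gap in electronic energy the order is the same in the zero-point-corrected energy for 79, the other way round for none and too close to call for none; this pair is one of those counted.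

Where a further pair of the class comes in, the gap in electronic energy carries over to the zero-point-corrected energy as it is, within 0.5 kcal/mol in eight cases of ten; against a gap's 0.2 kcal/mol, a barrier's own median move is 1.6 kcal/mol: twice as much or more; what is counted is what the change of the kind of energy does to a pair's gap, not the error of the harmonic treatment.

Worked on this pair: a move of 0.6 kcal/mol, beyond the allowance of 0.5 kcal/mol; in electronic energy the two are too close to call; in the zero-point-corrected energy the methoxy member has the lower barrier.

How often such an estimate holds was counted on some computed cases of the class; for further cases it may hold less often.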